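A: Here is `Cc1ccc(-c2c[c:1]([NH:2][C:4](c3ccc(F)cc3)=[O:5])[nH]n2)cc1`, molecule A. From the methyl group at the far end we cross a benzene ring and reach a pyrazole ring. Its C1 sits beside the ring nitrogen bearing hydrogen, and C1 holds N2. N2 carries H2 and meets C4, which has O5 and a fluorophenyl ring.

B: Mine is `Cc1ccc(-c2c(C)c(-c3ccc(C)c(C)c3)[c:11]([NH:7][C:10](=[O:6])[CH3:9])c(C)c2[C@@H](OC(C)(C)C)C(=O)O)cc1C`, molecule B. From the carboxylic acid at one end we pass the carbon with the tert-butoxy group and step onto a benzene ring with every position filled: a pair of dimethylphenyl rings, a pair of methyl groups, and C11. C11 holds N7, which carries H7 and meets C10, and C10 has O6 and the methyl carbon C9.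

A: Each shows a turn about the carbon-nitrogen bond in an N-aryl amide.

B: At each axis we find a carbonyl carbon, and a nitrogen with one hydrogen and one ring carbon. The partners differ: C4 bears a fluorophenyl ring where C10 bears a methyl group, and C1 has a ring nitrogen beside it where C11 has substituted carbons on both flanks.

A: Both energies and geometries were taken from OrbMol v2, a neural network potential.

B: Begin with the pyrazole.

A: The scale is gas-phase electronic energy, from the first minimum.

B: The path crosses a saddle point 12.2 kcal/mol above the start for molecule A.

A: One starting conformer of each molecule was followed.

B: End minus start of molecule A is 0.0 kcal/mol, too little to call one the lower.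

A: What happens at the axis and around it?

B: C4-N2 of molecule A goes from 1.38 Å in the first minimum to 1.45 Å in the transition state and to 1.39 Å in the second minimum. The side of O5 of molecule A is held by C1 in the first minimum and by H2 in the second minimum. A turn about C1-N2 of molecule A comes with the motion.

A: OrbMol v2 stands in for ωB97M-V/def2-TZVPD.

B: Now the other drawing, with its methyl carbon on the carbonyl. Which groups swap?

A: C11 and H7 of molecule B trade places: C11 is on the side of O6 in the first minimum, H7 in the second minimum. The torsion angle O6-C10-N7-H7 of molecule B moves from about -165° through 44° at the saddle point to about 0°. The dihedral angle O6-C10-N7-C11 of molecule B moves from about -15° through -79° at the saddle to about -175°. At the transition state both groups on N7 of molecule B lean toward O6, one on each face of the carbonyl plane.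

B: How do the bonds at C10 read?

A: C10-N7 of molecule B moves from 1.37 Å through 1.45 Å at the saddle to 1.37 Å. C10-O6 of molecule B moves from 1.21 Å through 1.20 Å at the transition state to 1.22 Å. C10-C9 of molecule B reads 1.50 Å at the saddle, against 1.51 Å in the first minimum and 1.51 Å in the second minimum.

B: And what does the nitrogen do?

A: At the transition state the total of the bond angles around N7 of molecule B comes to about 335°; it is 354° in the first minimum and 360° in the second minimum. A turn about N7-C11 of molecule B comes with the motion.

B: On the energy scale, the route tops out at a saddle point 17.5 kcal/mol above the start for molecule B. The second minimum of molecule B sits 3.2 kcal/mol above the first. We can add a barrier of 14.3 kcal/mol for the way back of molecule B.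

A: One transition state was computed in each molecule, and others may exist.

B: Set the pair of saddle points side by side.

A: Molecule A passes over a barrier 5.3 kcal/mol lower than that of molecule B.

B: One drawing carries a fluorophenyl ring and a pyrazole; the other carries a filled benzene ring with an acid arm.

A: These molecules differ in more than the groups beside the axis.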